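Start with what hangs on the reacting carbons. In the diene `[CH2:7]=[CH:8][C:1](=[CH2:6])Br` the bromine sits on C1, an inner carbon of the four-carbon chain, and the two ends C6 and C7 are plain methylene groups. In the alkene `[CH2:5]=[C:3](Cl)C(=O)OC` both the chlorine and the methyl ester group sit on C3, while its partner C5 is again a bare methylene end. The whole change, with labels, is `Br[C:1]([CH:8]=[CH2:7])=[CH2:6].COC(=O)[C:3](Cl)=[CH2:5]>>COC(=O)[C@:3]1(Cl)[CH2:7][CH:8]=[C:1](Br)[CH2:6][CH2:5]1`.

Reading the drawn structures, C7-C3 forms and C6-C5 forms, so a six-membered carbon ring closes in `COC(=O)[C@:3]1(Cl)[CH2:7][CH:8]=[C:1](Br)[CH2:6][CH2:5]1`. C7-C8, C1-C6 and C3-C5 each drop to a single bond, and C8-C1 rises to a double bond that carries the bromine. C3 ends up as a ring carbon holding chlorine, ester and two ring neighbours.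

At the saddle point the reacting atoms form a ring of six atoms, the diene is s-cis and the approach is exo. Its geometry, like those of the minima on both sides, was optimised at B3LYP-D3(BJ)/def2-SVP; every other level is a single point on those geometries.

What does a chemist who wants to quote a barrier for this step have to ask? How does the number depend on the level named beside it? What does each change of level do to it?

A convention comes before any number: energies are given in electronic energy at B3LYP-D3(BJ)/def2-SVP in the gas phase, unless something else is named, and a barrier is counted from the separated molecules.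

The shifts come before the barriers. For the same family with another basis set, in electronic energy in the gas phase, the change from B3LYP-D3(BJ)/def2-SVP to B3LYP-D3(BJ)/def2-TZVP//B3LYP-D3(BJ)/def2-SVP raises the barrier, counted from the separated molecules, by 3.8 kcal/mol. Turning to the next family, in electronic energy in the gas phase, the change from B3LYP-D3(BJ)/def2-SVP to M06-2X/6-31G(d)//B3LYP-D3(BJ)/def2-SVP raises the barrier, counted from the separated molecules, by 3.4 kcal/mol. With its other basis set, in electronic energy in the gas phase, the change from B3LYP-D3(BJ)/def2-SVP to M06-2X/def2-TZVP//B3LYP-D3(BJ)/def2-SVP raises the barrier, counted from the separated molecules, by 6.6 kcal/mol. For the remaining level, in electronic energy in the gas phase, the change from B3LYP-D3(BJ)/def2-SVP to ωB97X-D/def2-SVP//B3LYP-D3(BJ)/def2-SVP raises the barrier, counted from the separated molecules, by 4.6 kcal/mol.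

Now the heights themselves, in the same order of levels: the barrier in electronic energy above the separated molecules in the gas phase, always with the saddle point and the minima on both sides as optimised at B3LYP-D3(BJ)/def2-SVP, comes to 9.9 kcal/mol at B3LYP-D3(BJ)/def2-SVP, 13.7 kcal/mol at B3LYP-D3(BJ)/def2-TZVP, 13.3 kcal/mol at M06-2X/6-31G(d), 16.5 kcal/mol at M06-2X/def2-TZVP and 14.5 kcal/mol at ωB97X-D/def2-SVP.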